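`O=c1o[cH:2][cH:5][cH:6][cH:4]1.Cc1ccc([CH:9]=[CH2:1])cc1`

I start with what stays the same. Both reactions use one ring, `O=c1o[cH:2][cH:5][cH:6][cH:4]1`, a six-membered lactone. C4 sits next to the carbonyl carbon and C2 next to the ring oxygen. Those are my two reacting ring carbons. Both alkenes carry a methylene end, C1, double-bonded to C9. Two bonds form in each case: C4-C9 and C2-C1. Across the ring, C6-C5 rises to a double bond, while C2-C5, C4-C6 and the alkene's C1-C9 drop to single bonds. I write out the two reactions and keep them side by side. Here is the 4-methylphenyl member: `O=c1o[cH:2][cH:5][cH:6][cH:4]1.Cc1ccc([CH:9]=[CH2:1])cc1>>Cc1ccc([C@H:9]2[C@@H:4]3C(=O)O[C@@H:2]([CH:5]=[CH:6]3)[CH2:1]2)cc1`. Here is the acetamido member: `O=c1o[cH:2][cH:5][cH:6][cH:4]1.CC(=O)N[CH:9]=[CH2:1]>>CC(=O)N[C@@H:9]1[C@H:4]2C(=O)O[C@H:2]([CH:5]=[CH:6]2)[CH2:1]1`.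

Now the one change. It is the group on C9. In the acetamido member a nitrogen is attached to C9. In the 4-methylphenyl member a ring carbon is. So the group stands directly on an atom that gains a bond. C1 is its neighbour, one atom off, and C1 gains a bond too.

That leaves me three questions. What does this swap do to the barrier? What happens to C4-C9, at the carbon with the group? What happens to C2-C1, at the neighbouring carbon?

The barrier comes first, and I settle the convention now: read every energy as electronic energy at ωB97M-V/def2-TZVP on geometries from B3LYP-D3(BJ)/def2-SVP in the gas phase unless the sentence names something else, and every barrier as measured from the separated molecules. I take the two reactions in the order I wrote them. From the 4-methylphenyl member to the acetamido member the barrier in electronic energy above the separated molecules at ωB97M-V/def2-TZVP//B3LYP-D3(BJ)/def2-SVP in the gas phase goes up by 2.8 kcal/mol, from 18.0 kcal/mol to 20.8 kcal/mol.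

Next I go to the transition states. The group stands on C9. The bond to ask about is C4-C9. How long is it there? C4-C9 at the transition state of the 4-methylphenyl member, 2.51 Å, is shorter than that bond at the transition state of the acetamido member, 2.73 Å. For progress I use bond orders: the bond orders are of Wiberg's kind, in the IAO basis, at B3LYP-D3(BJ)/def2-SVP. How far has this bond come? The share of its change in bond order that C4-C9 has made at the transition state of the acetamido member, 21%, is smaller than that at the transition state of the 4-methylphenyl member, 27%.

Now I turn to the other new bond. How long is C2-C1 at the same point? C2-C1 at the transition state of the acetamido member, 1.89 Å, is shorter than that bond at the transition state of the 4-methylphenyl member, 1.98 Å. And its progress? C2-C1 has made 52% of its change in bond order at the transition state of the 4-methylphenyl member, and C2-C1 has made 57% of its change in bond order at the transition state of the acetamido member.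

I still want each member on its own. Which of the two new bonds has come further in each? C2-C1 is further along than C4-C9 at the transition state of the 4-methylphenyl member, and C2-C1 is further along than C4-C9 at the transition state of the acetamido member. Where do these saddle points stand on the path? The transition state is early in both members.

Where does the step end? The reaction energy in electronic energy between the separate, relaxed molecules of the two sides at ωB97M-V/def2-TZVP//B3LYP-D3(BJ)/def2-SVP in the gas phase for the 4-methylphenyl member, -29.1 kcal/mol, is lower than that for the acetamido member, -27.6 kcal/mol.

I take a second look at the barriers: the barrier in electronic energy above the separated molecules at B3LYP-D3(BJ)/def2-SVP in the gas phase for the acetamido member, 15.7 kcal/mol, is higher than that for the 4-methylphenyl member, 13.3 kcal/mol.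

One question remains for me. Does the barrier go along with the C4-C9 distance at the transition state?

In this pair the lower barrier in electronic energy above the separated molecules at ωB97M-V/def2-TZVP//B3LYP-D3(BJ)/def2-SVP in the gas phase goes with the shorter C4-C9 distance at the transition state.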